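Methoxy member: `CO/[CH:8]=[CH:2]/[O:9][CH2:3][CH:7]=[CH2:1]>>CO[C@@H:8]([CH2:1][CH:7]=[CH2:3])[CH:2]=[O:9]`. Cyano member: `N#C/[CH:8]=[CH:2]/[O:9][CH2:3][CH:7]=[CH2:1]>>N#C[C@@H:8]([CH2:1][CH:7]=[CH2:3])[CH:2]=[O:9]`. Taken from left to right as drawn, the one reaction is a Claisen-type [3,3]-sigmatropic rearrangement of an allyl vinyl or allyl aryl ether, sulfide or amine and so is the other.

Shared by both members: the six labelled atoms C1, C7, C3, O9, C2 and C8, the chain in which the bonds change. On the left-hand side stands an open-chain ether: O9 is bonded to C3 of an allyl chain running C3, C7, C1, with C7-C1 double, and to C2 of a vinyl unit, with C8-C2 double. On the right-hand side stands an aldehyde with C2-O9 as its carbonyl, and C8 carries C2 and an allyl chain running C1, C7, C3. The right-hand side has the new bond C8-C1; O9-C3 is lost. C2-O9 and C3-C7 rise to double bonds; C8-C2 and C7-C1 drop to single bonds. The one group changed is the substituent on C8: methoxy in the methoxy member, cyano in the cyano member. On each side it sits directly on C8, an atom whose bonds change.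

Which member has the lower, that is the more negative, reaction energy is said only for differences above 1.0 kcal/mol; the same structures, those optimised at B3LYP-D3(BJ)/def2-SVP, are used at both levels; one definition serves both members: right-hand side less left-hand side, taken between the reactant and the product, each at its lowest located minimum; the four reaction energies are electronic energies, computed for the gas phase. For the reaction energy at M06-2X/def2-TZVP the calculation returns -16.5 kcal/mol for the methoxy member and -9.1 kcal/mol for the cyano member; the two differ by 7.4 kcal/mol, with the methoxy member the lower. At ωB97M-V/def2-TZVP the methoxy member shows a reaction energy of -19.6 kcal/mol, the cyano member one of -11.7 kcal/mol: a difference of 7.9 kcal/mol, and the methoxy member lies lower. Run the cyano member's reaction forwards and the methoxy member's backwards, on paper: the energy of that exchange is the cyano member's reaction energy less the methoxy member's. Between M06-2X/def2-TZVP and ωB97M-V/def2-TZVP the shifts in reaction energy are -3.1 kcal/mol for the methoxy member, -2.6 kcal/mol for the cyano member: the difference goes from +7.4 kcal/mol to +7.9 kcal/mol, a change of 0.5 kcal/mol. Within the class (1,459 counted pairs from 1,490 reactions), by size, reaction energies shift by 2.6 kcal/mol in the median and differences change by 0.3 kcal/mol; eight in ten differences change by no more than 0.5 kcal/mol; ranking is possible at M06-2X/def2-TZVP for 1,037 pairs: at ωB97M-V/def2-TZVP the ranking comes out the same in 982, opposite in none, too close to call in 55; that count includes this pair. On a further pair from this class, the difference at ωB97M-V/def2-TZVP can be put equal to the one at M06-2X/def2-TZVP, a rule that is off by 0.5 kcal/mol or less eight times out of ten; the ranking is kept in 982 of 1,037 ranked pairs; single reaction energies are shifted at least twice as much, 2.6 kcal/mol against 0.3 kcal/mol in the median; the counts compare one setting with the other and give no verdict on either level. Held against that rule, this pair's difference changes by 0.5 kcal/mol, within the rule's 0.5 kcal/mol; and the methoxy member keeps the lower reaction energy from M06-2X/def2-TZVP to ωB97M-V/def2-TZVP.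

How often such an estimate holds was counted on some computed cases of the class; for further cases it may hold less often.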